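`C=CC[N+:6](=[CH2:8])[O-:3].C1[CH:7]=[CH:9]1>>C=CC[N:6]1[CH2:8][C@@H:7]2C[C@@H:9]2[O:3]1`

`CC[N+:6](=[CH2:8])[O-:3].C1[CH:7]=[CH:9]1>>CC[N:6]1[CH2:8][C@@H:7]2C[C@@H:9]2[O:3]1`

Each of the two reactions drawn here, read from left to right, is a 1,3-dipolar cycloaddition of a nitrone to an alkene.

The allyl member and the ethyl member share the alkene, cyclopropene: a three-membered ring whose double bond joins C7 and C9, with a methylene carbon as the third ring atom. They also share the reacting core of the nitrone: N6 carries the positive formal charge, is double-bonded to the methylene carbon C8 and singly bonded to O3, which carries the negative formal charge. Two bonds form, C8-C7 and O3-C9. C8-N6 drops to a single bond, and C7-C9 drops to a single bond; no bond breaks outright. The one changed group stands on N6: an allyl group in the allyl member, an ethyl group in the ethyl member. N6 is the dipole's middle atom, next to C8 and O3, and forms no new bond. Each product is neutral: a five-membered ring of N6, C8, C7, C9 and O3, fused at C7-C9 to a three-membered ring, with the group still on N6.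

Every barrier below is an electronic energy in the gas phase; both levels are asked on one set of geometries, optimised at B3LYP-D3(BJ)/def2-SVP; a gap is called only where it is larger than 1.0 kcal/mol; for either member a barrier is the height above the separated molecules. The allyl member comes to a barrier of 5.2 kcal/mol at M06-2X/def2-TZVP, the ethyl member to one of 6.4 kcal/mol: the two lie 1.2 kcal/mol apart, and the allyl member has the lower barrier. The allyl member's barrier stands at 4.6 kcal/mol and the ethyl member's at 5.9 kcal/mol at ωB97M-V/def2-TZVP; the allyl member's is the lower by 1.3 kcal/mol. Between M06-2X/def2-TZVP and ωB97M-V/def2-TZVP the two barriers move by -0.6 kcal/mol (the allyl member) and -0.5 kcal/mol (the ethyl member): the gap (the ethyl member's barrier less the allyl member's) goes from +1.2 kcal/mol to +1.3 kcal/mol and so moves by 0.1 kcal/mol. Across 268 counted pairs of 330 reactions in this class, a gap moves by 0.2 kcal/mol in the median where a barrier moves by 0.7 kcal/mol (sizes alone), and by 0.5 kcal/mol or less in eight pairs of ten; where the gap is called at M06-2X/def2-TZVP, in 170 pairs, the order holds at ωB97M-V/def2-TZVP in 159, turns in none and is too close to call in 11; this pair is among those counted. Turning to a further pair of the class, the estimate of the gap at ωB97M-V/def2-TZVP is the gap at M06-2X/def2-TZVP, to within 0.5 kcal/mol in eight cases of ten; the barriers themselves move at least twice as far: 0.7 kcal/mol in the median against 0.2 kcal/mol; the 0.5 kcal/mol comes from the spread of the gaps' moves and holds nothing of the error of either level. Here the gap moves by 0.1 kcal/mol and so lies within the 0.5 kcal/mol that eight of ten keep; the pair's order holds: the allyl member has the lower barrier at M06-2X/def2-TZVP and at ωB97M-V/def2-TZVP.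

How often such an estimate holds was counted on some computed cases of the class; for further cases it may hold less often.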